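The case has two members, the fluoro member `FC[C:1]#[CH:7].Cl[B:2](Cl)[Cl:6]>>FC/[C:1](=[CH:7]/[B:2](Cl)Cl)[Cl:6]` and the difluoromethyl member `FC(F)C[C:1]#[CH:7].Cl[B:2](Cl)[Cl:6]>>FC(F)C/[C:1](=[CH:7]/[B:2](Cl)Cl)[Cl:6]`.

As drawn, from left to right, either reaction is a haloboration of an alkyne, boron and the halogen adding to one side over four centres.

The two structures differ in one place: the substituent on the methylene carbon bound to C1 is a fluoro group in the fluoro member and a difluoromethyl group in the difluoromethyl member. No bond at that methylene carbon forms or breaks. The changed group therefore sits on an atom next to C1, and on no atom that takes part in a bond change. The rest is common to both reactions. Each organic partner is a terminal alkyne whose triple bond joins C1 to C7, with C7 carrying the terminal hydrogen, and the other partner in both is boron trichloride, in which B2 holds three chlorine atoms, Cl6 among them. In both reactions C7-B2 forms and C1-Cl6 forms, while B2-Cl6 breaks. C7-C1, a triple bond in the alkyne, is a double bond in the product. Each product is an alkenyl dichloroborane: C7 bears its hydrogen and B2 with two chlorine atoms, and C1 bears Cl6 and the substituted methylene carbon. As drawn, B2 and Cl6 are cis across the double bond.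

The two barriers have one kind of zero: the separated molecules; no structure is optimised anew for either level: the geometries are those of B3LYP-D3(BJ)/def2-SVP; no lower barrier is named where the two lie within 1.0 kcal/mol; every barrier below is an electronic energy in the gas phase.

The fluoro member's barrier stands at 20.4 kcal/mol and the difluoromethyl member's at 16.9 kcal/mol at B3LYP/def2-SVP; between the two lies a gap of 3.5 kcal/mol, the difluoromethyl member being the lower.

For the fluoro member the barrier at B3LYP-D3(BJ)/def2-SVP is 13.9 kcal/mol, for the difluoromethyl member it is 9.8 kcal/mol; the gap is 4.1 kcal/mol, and the lower barrier is the difluoromethyl member's.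

Between B3LYP/def2-SVP and B3LYP-D3(BJ)/def2-SVP the two barriers move by -6.5 kcal/mol (the fluoro member) and -7.1 kcal/mol (the difluoromethyl member); the gap between the two, counted as the difluoromethyl member's barrier less the fluoro member's, changes from -3.5 kcal/mol to -4.1 kcal/mol, by 0.6 kcal/mol.

Across 35 counted pairs of 39 reactions in this class, a barrier's move has a median size of 7.3 kcal/mol, a gap's move one of 0.7 kcal/mol, and eight of ten gaps move by no more than 1.3 kcal/mol; 27 of the pairs have a gap that is called at B3LYP/def2-SVP: at B3LYP-D3(BJ)/def2-SVP the order is kept in 26 of these, turned round in none and too close to call in 1; this pair is one of those counted.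

Turning to a further pair of the class, the gap at B3LYP-D3(BJ)/def2-SVP is usually found within 1.3 kcal/mol of the gap at B3LYP/def2-SVP; against a gap's 0.7 kcal/mol, a barrier's own median move is 7.3 kcal/mol: twice as much or more; how true either level is lies outside these numbers.

For this pair the gap's move is 0.6 kcal/mol: within the 1.3 kcal/mol of eight in ten; and the order stands: the lower barrier is the difluoromethyl member's at B3LYP/def2-SVP and at B3LYP-D3(BJ)/def2-SVP.

How often such an estimate holds was counted on some computed cases of the class; for further cases it may hold less often.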